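`N#CC[C:3]#[N+:1][S-:7].C[C:4](C)=[CH:9]C=O>>C[C:4]1(C)[C:3](CC#N)=[N:1][S:7][C@H:9]1C=O`

`FC(F)[C:3]#[N+:1][S-:7].C[C:4](C)=[CH:9]C=O>>C[C:4]1(C)[C:3](C(F)F)=[N:1][S:7][C@H:9]1C=O`

One class holds both reactions shown: taken from left to right as drawn, either one is a 1,3-dipolar cycloaddition of a nitrile sulfide to an alkene.

The alkene is the same in both reactions: an aldehyde with the double bond C4-C9, two methyl groups on C4 and the aldehyde group on C9. Its partner on the left-hand side is a nitrile sulfide in both the cyanomethyl member and the difluoromethyl member, a chain of the three atoms C3, N1 and S7. C3 is triply bonded to N1, N1 carries a formal positive charge and S7 a formal negative charge.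

On the right-hand side of each reaction stands a single molecule with a five-membered ring made of C3, N1, S7, C9 and C4. The ring has two bonds that the left-hand side lacks: C3-C4 forms and S7-C9 forms. C4-C9 drops to a single bond. C3-N1 is drawn triple on the left and double on the right, and the formal charges are gone.

The one group that is changed stands on C3: a cyanomethyl group in the cyanomethyl member, a difluoromethyl group in the difluoromethyl member. On both sides of the reaction it sits directly on C3, an atom whose bonds change, and on the right-hand side C3 is a ring carbon.

A reaction energy is, for both members, the difference between the separate, relaxed molecules of the two sides, left-hand side subtracted from right-hand side; only the level changes; the reaction energies stay electronic and in the gas phase; reaction energies are ranked with their signs, the more negative being the lower, and not ranked at 1.0 kcal/mol or less apart; the same structures, those optimised at B3LYP-D3(BJ)/def2-SVP, are used at both levels.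

At M06-2X/def2-TZVP the reaction energy of the cyanomethyl member is -48.5 kcal/mol and that of the difluoromethyl member -51.2 kcal/mol; the two differ by 2.7 kcal/mol, with the difluoromethyl member the lower.

The cyanomethyl member's reaction energy at ωB97M-V/def2-TZVP amounts to -54.2 kcal/mol, the difluoromethyl member's to -56.6 kcal/mol; the two differ by 2.4 kcal/mol, with the difluoromethyl member the lower.

Subtracting the cyanomethyl member's reaction energy from the difluoromethyl member's gives the energy of a formal exchange: the difluoromethyl member's reaction forwards, the cyanomethyl member's backwards.

Putting ωB97M-V/def2-TZVP in place of M06-2X/def2-TZVP shifts the cyanomethyl member's reaction energy by -5.7 kcal/mol and the difluoromethyl member's by -5.4 kcal/mol: the difference goes from -2.7 kcal/mol to -2.4 kcal/mol, a change of 0.3 kcal/mol.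

Within the class (1,131 counted pairs from 621 reactions), a pair's difference changes by a median of 0.4 kcal/mol, against 6.0 kcal/mol for a reaction energy alone, both as sizes; in eight pairs out of ten the change is 0.8 kcal/mol or less; ranking is possible at M06-2X/def2-TZVP for 890 pairs: at ωB97M-V/def2-TZVP the ranking comes out the same in 823, opposite in none, too close to call in 67; this pair is part of that count.

If the pair is a new one of this class, estimate the difference at ωB97M-V/def2-TZVP by the one at M06-2X/def2-TZVP; eight times out of ten the two lie within 0.8 kcal/mol; the lower member stays the lower in 823 of 890 pairs that can be ranked; single reaction energies are shifted at least twice as much, 6.0 kcal/mol against 0.4 kcal/mol in the median; agreement between the two settings is counted; the accuracy of either level is a separate matter.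

Held against that rule, this pair's difference changes by 0.3 kcal/mol, within the rule's 0.8 kcal/mol; the difluoromethyl member stays the lower member, at M06-2X/def2-TZVP and at ωB97M-V/def2-TZVP.

How often such an estimate holds was counted on some computed cases of the class; for further cases it may hold less often.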